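`Cl[C:8]1=[CH:6]C[CH:4]=[CH:1]1.FC(F)(F)[CH:7]=[O:2]>>FC(F)(F)[C@@H:7]1[C@@H:6]2C[C@@H:4]([CH:1]=[C:8]2Cl)[O:2]1`

`Cl[C:8]1=[CH:6]C[CH:4]=[CH:1]1.C[CH:7]=[O:2]>>C[C@H:7]1[C@H:6]2C[C@H:4]([CH:1]=[C:8]2Cl)[O:2]1`

Read from left to right, both reactions drawn here are of one class: each is a hetero-Diels-Alder reaction of a diene with a heterodienophile.

The one change between the two drawings is the group on the aldehyde carbon C7: a trifluoromethyl group in the trifluoromethyl member, a methyl group in the methyl member. The trifluoromethyl member starts from trifluoroacetaldehyde and the methyl member from acetaldehyde, each with C7 double-bonded to O2 and holding one hydrogen. The other partner is the same in both: a chlorocyclopentadiene, a five-membered ring with double bonds C6-C8 and C1-C4, a methylene carbon between C6 and C4, and the chlorine on C8. In both reactions two bonds form, C6-C7 and C4-O2, and no bond is drawn as breaking outright. C7-O2 drops to a single bond, C6-C8 drops to a single bond, C1-C4 drops to a single bond, and C8-C1 rises to a double bond. The changed group sits directly on a reacting atom: C7, one end of the new bond C6-C7. Each product is a bridged bicycle: a six-membered ring of C6, C7, O2, C4, C1 and C8, with the methylene carbon as a one-carbon bridge between C6 and C4. In that ring, O2 links C7 and C4.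

Every barrier below is an electronic energy in the gas phase; at 1.0 kcal/mol or less a gap counts as too close to call; one set of geometries, from B3LYP-D3(BJ)/def2-SVP, serves both levels; the zero of both barriers is the separated molecules.

The trifluoromethyl member comes to a barrier of 6.2 kcal/mol at B3LYP-D3(BJ)/def2-SVP, the methyl member to one of 17.6 kcal/mol; the gap is 11.4 kcal/mol, and the lower barrier is the trifluoromethyl member's.

At ωB97M-V/def2-TZVP one finds a barrier of 11.4 kcal/mol for the trifluoromethyl member and of 21.4 kcal/mol for the methyl member, a gap of 10.0 kcal/mol with the trifluoromethyl member as the lower.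

With the change of level the trifluoromethyl member's barrier moves by +5.2 kcal/mol and the methyl member's by +3.8 kcal/mol; with its sign, as the methyl member's barrier less the trifluoromethyl member's, the gap reads +11.4 kcal/mol and then +10.0 kcal/mol: a move of 1.4 kcal/mol.

For the 509 pairs counted in this class, which 516 reactions make up, barriers move by 5.1 kcal/mol in the median, gaps by 0.5 kcal/mol, each taken without its sign; in eight of ten pairs the gap moves by 0.9 kcal/mol at most; the order that is called at B3LYP-D3(BJ)/def2-SVP, in 357 pairs, stands at ωB97M-V/def2-TZVP in 331, is turned round in 1 and is too close to call in 25; this pair is one of those counted.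

As for a further pair of this class, the estimate of the gap at ωB97M-V/def2-TZVP is the gap at B3LYP-D3(BJ)/def2-SVP, to within 0.9 kcal/mol in eight cases of ten; the barriers themselves move at least twice as far: 5.1 kcal/mol in the median against 0.5 kcal/mol; these numbers leave aside how near either level comes to the truth.

This pair's gap moves by 1.4 kcal/mol, beyond the 0.9 kcal/mol that eight of ten keep; and the order stands: the lower barrier is the trifluoromethyl member's at B3LYP-D3(BJ)/def2-SVP and at ωB97M-V/def2-TZVP.

How often such an estimate holds was counted on some computed cases of the class; for further cases it may hold less often.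

Each member's transition state is the exo one; the endo paths are not compared here.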